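`FC(F)(F)[C:9]#[N+:5][O-:2].CC/[CH:1]=[CH:4]/[N+](=O)[O-]>>CC[C@H:1]1[C:9](C(F)(F)F)=[N:5][O:2][C@@H:4]1[N+](=O)[O-]`

`FC(F)(F)[C:9]#[N+:5][O-:2].O=[N+]([O-])/[CH:4]=[CH:1]/C(F)(F)F>>O=[N+]([O-])[C@H:4]1[O:2][N:5]=[C:9](C(F)(F)F)[C@@H:1]1C(F)(F)F`

The two reactions shown share their class: either one, taken from left to right as drawn, is a 1,3-dipolar cycloaddition of a nitrile oxide to an alkene.

One swap separates the two: the ethyl group on C1 of the ethyl member is a trifluoromethyl group on C1 in the trifluoromethyl member. Left-hand side, for both: two molecules. One is the same nitrile oxide each time, with a trifluoromethyl group on C9, a triple bond from C9 to N5, and O2 on N5; N5 carries a formal plus charge and O2 a formal minus charge. The other is an alkene with a double bond between C1 and C4, a nitro group on C4 and the varied group on C1. Right-hand side, for both: one molecule with a ring of five atoms, running C1, C9, N5, O2, C4 and back to C1. Two bonds form, C9-C1 and O2-C4, and neither is present on the left. C1-C4 drops to a single bond, and C9-N5 is a double bond on the right. Both formal charges are gone, and no atom-to-atom connection of the left-hand side is lost. The varied group sits directly on C1 on both sides, so it is on an atom whose bonds change, while its own atoms have no changing bond. On the right, C1 is a ring carbon between C9 and C4. In the trifluoromethyl member's product, the ring therefore has trifluoromethyl groups on the neighbouring atoms C1 and C9.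

What is compared throughout is the reaction energy at B3LYP-D3(BJ)/def2-SVP in the gas phase; for both members the reaction energy is taken between the separate, relaxed molecules of the two sides, right-hand side less left-hand side; reaction energies are ranked with their signs, the more negative being the lower, and not ranked at 1.0 kcal/mol or less apart; the structures of reactants and products were optimised once, at B3LYP-D3(BJ)/def2-SVP, and their harmonic frequencies come from that level too; free energy is meant at 298.15 K, with each molecule as an ideal gas at 1 atm; two molecules end as one in both reactions: translation and rotation are given up for vibration, a loss of entropy that the free energy counts and the electronic energy does not.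

For the reaction energy in electronic energy the calculation returns -46.7 kcal/mol for the ethyl member and -47.9 kcal/mol for the trifluoromethyl member; the two differ by 1.2 kcal/mol, with the trifluoromethyl member the lower.

The ethyl member's reaction energy in free energy amounts to -28.8 kcal/mol, the trifluoromethyl member's to -29.2 kcal/mol: a difference of 0.4 kcal/mol, too close to call.

On paper, the trifluoromethyl member's reaction forwards and the ethyl member's backwards add up to an exchange, whose energy is the trifluoromethyl member's reaction energy less the ethyl member's.

Between electronic energy and free energy the shifts in reaction energy are +17.9 kcal/mol for the ethyl member, +18.7 kcal/mol for the trifluoromethyl member; the difference between the two changes by 0.8 kcal/mol, from -1.2 kcal/mol to -0.4 kcal/mol.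

The count for this class covers 865 pairs built from 961 reactions: 0.5 kcal/mol is the median size of a difference's change, 17.2 kcal/mol that of a reaction energy's shift; in eight pairs out of ten the change is 1.0 kcal/mol or less; a lower member is named in electronic energy in 624 pairs; in free energy that member stays lower in 553, gives way in none, and the call is too close in 71; that count includes this pair.

If the pair is a new one of this class, carry the difference in electronic energy over unchanged; eight times out of ten the difference in free energy lies within 1.0 kcal/mol of that; of the 624 ranked pairs the ranking survives in 553; for a single reaction energy the median shift is 17.2 kcal/mol, two times the difference's 0.5 kcal/mol or more; whether the harmonic treatment is right in itself, these counts do not say.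

Carried over unchanged, this pair's difference would be off by 0.8 kcal/mol, within the 1.0 kcal/mol allowed; in electronic energy the lower reaction energy belongs to the trifluoromethyl member; in free energy the call is too close.

How often such an estimate holds was counted on some computed cases of the class; for further cases it may hold less often.

On the same geometries the more reliable ωB97M-V/def2-TZVP gives electronic reaction energies of -54.3 kcal/mol for the ethyl member and -54.2 kcal/mol for the trifluoromethyl member. By those values the two reaction energies are too close to rank.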